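`N#C[C:5]1(C#N)[CH2:1][N:9]1c1ccc(C(=O)C(F)(F)F)cc1`

Question: what does this step do to the atoms C1, C5 and N9, and what barrier does the calculation give for it beside the other steps of its class? C5 carries two cyano groups, C1 carries two hydrogens, and N9 carries a benzene ring. That benzene ring bears, para to N9, a trifluoroacetyl group: a ketone carbonyl whose carbon holds a trifluoromethyl group. C1, C5 and N9 make up the three-membered ring of the reactant, so each of them is joined to the other two. The reaction as drawn is `N#C[C:5]1(C#N)[CH2:1][N:9]1c1ccc(C(=O)C(F)(F)F)cc1>>N#C[C-:5](C#N)[N+:9](c1ccc(C(=O)C(F)(F)F)cc1)=[CH2:1]`. As drawn, from left to right, this step is a ring opening of an aziridine to an azomethine ylide. In the reactant C5 is a quaternary carbon, with its four bonds going to C1, N9 and the two cyano carbons. N9 has three single bonds, to C1, to C5 and to the benzene ring, and it bears no formal charge. One bond breaks in this step: C5-C1, the carbon-carbon bond of the ring. N9-C1 rises to a double bond. The bond between the nitrogen and the dicyano carbon is drawn single on both sides, and the benzene ring stays on N9. The cyano groups and the trifluoroacetyl group are drawn unchanged. New in the product `[CH2:1]=[N+:9](c1ccc(C(=O)C(F)(F)F)cc1)[C-:5](C#N)C#N` is an open chain of C1, N9 and C5: C1 is a methylene end, N9 bears a formal positive charge, and C5 bears a formal negative charge beside its two cyano groups. These two formal charges stand on neighbouring atoms, and the molecule as a whole stays neutral. The geometries come from B3LYP-D3(BJ)/def2-SVP; the barriers, electronic energies in the gas phase, count from the reactant at its lowest located minimum. At B3LYP-D3(BJ)/def2-SVP this step's barrier is 25.1 kcal/mol, at ωB97M-V/def2-TZVP 33.5 kcal/mol: a move by +8.4 kcal/mol. Of its class 57 steps are computed alike: for them that move has a median of +8.1 kcal/mol, and eight of ten lie between +7.3 kcal/mol and +8.3 kcal/mol: this step lies over the upper end of that span. Add the class's median to a barrier at B3LYP-D3(BJ)/def2-SVP: in eight of ten or more of these steps the sum lay within 0.8 kcal/mol of the barrier at ωB97M-V/def2-TZVP; on a next step of the class allow for as much. On this step itself 25.1 kcal/mol with the median added gives 33.2 kcal/mol, 0.3 kcal/mol from the 33.5 kcal/mol at ωB97M-V/def2-TZVP: within that allowance.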